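At the reactant end of the path, before any bond has started to change, there is one molecule, `C/C(OC(C)C)=[C:2]1/[CH2:6][C:4](=O)[O:9]1`. What does it become? The step as drawn is `C/C(OC(C)C)=[C:2]1/[CH2:6][C:4](=O)[O:9]1>>CC(OC(C)C)=[C:2]=[CH2:6].O=[C:4]=[O:9]`. As drawn, from left to right, this step is a loss of carbon dioxide from a 4-alkylidene beta-lactone to an allene.

What does the reactant hold at its centre? It holds a four-membered ring. Going round it, one meets C2, C6, C4 and O9, with O9 bonded again to C2. C6 is a methylene carbon, with two hydrogens and its two ring bonds. C4 is the carbonyl carbon of the lactone: it has a double bond to an oxygen outside the ring and single bonds to C6 and O9. O9 is the ring oxygen, with single bonds to C4 and C2.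

What sits on C2? Outside the ring, C2 has a double bond to an unlabelled carbon. That carbon bears a methyl group and an isopropoxy group, attached through its oxygen. The isopropoxy oxygen thus stands two bonds away from C2, and neither group is attached to a ring atom.

Which bonds break? Two bonds break, C6-C4 and O9-C2. Both are ring bonds and they share no atom, so the ring comes apart into two fragments: one holds C2 and C6, the other holds C4 and O9. No bond forms between atoms that were unbonded in the reactant.

What becomes of the fragment with C2 and C6? C6-C2 rises to a double bond. C2 also keeps its double bond to the unlabelled carbon, so it stands between two double bonds, in the allene `[CH2:6]=[C:2]=C(C)OC(C)C`. C6 is now a methylene end, and the methyl and isopropoxy groups stand at the other end of the allene.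

What becomes of the fragment with C4 and O9? C4-O9 rises to a double bond. C4 also keeps its double bond to the carbonyl oxygen, so it has two oxygens and nothing else, in `O=C=O`. No hydrogen changes its atom anywhere in the step.

A bond's progress is the share made of its change in Wiberg bond order from end to end of the path; the energies, electronic, in the gas phase, at B3LYP-D3(BJ)/def2-SVP, count from the minimum at the reactant end of the path. The step has a barrier of 46.2 kcal/mol and a reaction energy of -4.9 kcal/mol. At the saddle point C6-C4 measures 1.81 Å (bond order 0.52) and O9-C2 measures 2.14 Å (bond order 0.20).

At the saddle point the two breaking bonds have come 61% of their way on the mean; its class, 60 steps computed alike, has a median of 61%, with eight of ten from 60% to 63%: this step lies at that median. Cut in two at their median reaction energy, -3.3 kcal/mol, these steps stand so: the more downhill half has its saddle points at a median of 62%, the other half at 61%: within a point of each other: in this class the two halves do not part; this step is of the more downhill half. Beside two other classes computed alike, from the most downhill on, each with its median reaction energy and the median of how far the bonds have come at its saddle points: a 1,3-dipolar cycloaddition of a nitrile ylide to a nitrile, 37 steps: -58.2 kcal/mol, 23%; a [2+2] cycloaddition of two ketenes to a 4-alkylidene beta-lactone (the diketene type), 119 steps: -30.8 kcal/mol, 33%; this step's class, 60 steps: -3.3 kcal/mol, 61%. In 0 of every 100 steps of this step's class the bond that stands in C6-C4's place is further along at the saddle point than the one in O9-C2's, in 97 the other way round; in 3 the two are level or no call can be made; in this step O9-C2 is the further along. A next step of this step's class has 2 points to allow for around the class's median: eight of ten or more of its steps keep within that.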